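Look at what the drawing puts on the two reacting carbons: `CCC[C@H]1C[C@@H:5]2[N:9]=[N:1][C@@:8]1(C)[N:3]=[N:2]2>>CCC[C@H]1C[CH:5]=[N:9][N:1]=[C:8]1C.[N:2]#[N:3]`. C5 carries one hydrogen and C8 carries a methyl group, and both are bridgeheads of a bicycle whose three bridges each have two atoms. As drawn, from left to right, this step is a retro-Diels-Alder loss of dinitrogen from the bicyclic adduct of an azine and an alkene. What are those bridges? N9 and N1 make one, doubly bonded to each other, and N3 and N2 make another, also doubly bonded to each other. The third runs from C5 through a methylene to a ring carbon that bears a propyl group and is bonded to C8. Which bonds have to go, you ask? C8-N3 and N2-C5 break, and N3 and N2 leave as dinitrogen, joined by a triple bond. What is new in the six-membered ring left behind? C8-N1 rises to a double bond, with the methyl group on C8; C5-N9 rises to a double bond, with the hydrogen on C5; and N9-N1 drops to a single bond. Electronic energies in the gas phase, barriers from the reactant at its lowest located minimum; both levels on geometries from B3LYP-D3(BJ)/def2-SVP. The barrier of this step: 11.8 kcal/mol at M06-2X/def2-TZVP; 13.1 kcal/mol at ωB97M-V/def2-TZVP; the move, +1.3 kcal/mol. Its class, 376 steps computed alike, has a median of +1.3 kcal/mol for that change, with eight of ten from +1.2 kcal/mol to +1.5 kcal/mol: this step lies inside that span. Take the barrier at M06-2X/def2-TZVP of a next step computed alike and add the median of its class; the barrier at ωB97M-V/def2-TZVP should lie within 0.2 kcal/mol of that: the sum lay that near in eight of ten or more of the steps counted. Left as it stands, this step's 11.8 kcal/mol at M06-2X/def2-TZVP lies 1.3 kcal/mol from its barrier at ωB97M-V/def2-TZVP; the class's median added gives a sum of 13.1 kcal/mol, 0.0 kcal/mol away: within the allowance. This step is itself among the 376 steps counted.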